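In `c1cc([C@@H:2]2[CH:9]=[CH:3][CH2:4][N:5]=[N:7]2)ccn1>>c1cc(/[CH:2]=[CH:9]\[CH:3]=[CH2:4])ccn1.[N:7]#[N:5]`, the bonds that have to be broken are C2-N7 and C4-N5, each between a ring carbon and a ring nitrogen. No new connection between atoms appears on the right: what has to be made is extra bond order, in C2-C9, C3-C4 and N5-N7. As drawn, from left to right, this step is a retro-Diels-Alder loss of dinitrogen from a 3,6-dihydropyridazine to a diene.

The reactant is a six-membered ring of four carbons and two nitrogens. Going round it from the substituted carbon, C2 is bonded to N7, N7 has a double bond to N5, N5 is bonded to the methylene carbon C4, C4 is bonded to C3, C3 has a double bond to C9, and C9 is bonded back to C2. The two adjacent nitrogens form an azo unit, and each is attached to one saturated carbon: N7 to C2 and N5 to C4. C2 bears one hydrogen and a pyridine ring, joined through the ring carbon opposite the pyridine nitrogen, and it is a stereocentre as drawn. C4 bears two hydrogens, and C9 and C3 bear one hydrogen each. No bond to hydrogen changes, and the pyridine ring stays on C2 on both sides of the arrow.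

C2-N7 breaks and C4-N5 breaks, which leaves the two nitrogens bonded only to each other. N5-N7 rises to a triple bond, and dinitrogen is the second product. In the carbon chain, C9-C3 drops to a single bond, while C2-C9 and C3-C4 each rise to a double bond. The organic product is an open chain with two conjugated double bonds: C2 bears the pyridine ring and one hydrogen at one end, C4 is a terminal methylene at the other, and the pyridine ring and the vinyl group are drawn cis across C2-C9. The stereocentre at C2 is gone.

Both barriers count from the reactant at its lowest located minimum, at B3LYP-D3(BJ)/def2-SVP, with geometries and harmonic frequencies of that level, as an ideal gas at 298.15 K and 1 atm; in this class one molecule passes through the saddle point. A Gibbs free energy of activation adds to the electronic barrier the changes in zero-point energy, thermal enthalpy and, times minus the temperature, entropy. 8.4 kcal/mol in electronic energy, 6.9 kcal/mol in free energy: a correction of -1.5 kcal/mol. Over 337 counted reactions of the class: a median of -1.9 kcal/mol, -2.3 kcal/mol to -1.3 kcal/mol for four in five; here it lies inside that range. For a further reaction of the class: its electronic barrier less 1.9 kcal/mol, margin 0.6 kcal/mol: enough in at least four of five counted reactions. For this reaction the median correction gives 6.5 kcal/mol, the computed barrier 6.9 kcal/mol: a gap of 0.4 kcal/mol, inside the margin.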